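`Br[c:9]1[cH:2][cH:7]o[cH:4]1.CS(=O)(=O)[C:6](C)=[CH2:8]`

Notes to self on what "the barrier" means for this cycloaddition. The ring in which the bonds change has six atoms: C7, C2, C9 and C4 from the furan `Br[c:9]1[cH:2][cH:7]o[cH:4]1`, C6 and C8 from the vinyl sulfone `[CH2:8]=[C:6](C)S(C)(=O)=O`. Two bonds form, C7-C6 and C4-C8. Inside the furan, C7-C2 drops to a single bond and C9-C4 drops to a single bond, while C2-C9 rises to a double bond. In the alkene, C6-C8 drops to a single bond. The bromine stays on C9; the methyl and the methylsulfonyl group stay on C6. The saddle point treated here is the endo one, and it leads to `C[C@@]1(S(C)(=O)=O)C[C@H]2O[C@@H]1C=C2Br`.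

Open questions: how high is this one saddle point, and how does the number move with the kind of energy, the level and the medium?

Convention before any number: barriers are counted from the separated molecules; unless something else is named they are given in electronic energy, in the gas phase, at ωB97M-V/def2-TZVP//B3LYP-D3(BJ)/def2-SVP. Under that convention the calculation gives a 15.4 kcal/mol barrier in electronic energy above the separated molecules at ωB97M-V/def2-TZVP//B3LYP-D3(BJ)/def2-SVP in the gas phase.

Now the kind of energy, one rung at a time. With the vibrational ground state counted in, the result is a 16.8 kcal/mol barrier in electronic energy with zero-point energy above the separated molecules at ωB97M-V/def2-TZVP//B3LYP-D3(BJ)/def2-SVP in the gas phase. The thermal rung is a 16.1 kcal/mol barrier in enthalpy above the separated molecules at ωB97M-V/def2-TZVP//B3LYP-D3(BJ)/def2-SVP in the gas phase. What does the free energy do? Here going from electronic energy to free energy (harmonic, 1 atm) at B3LYP-D3(BJ)/def2-SVP in the gas phase raises the barrier, counted from the separated molecules, by 15.4 kcal/mol. The corresponding value is a 30.8 kcal/mol barrier in free energy (harmonic, 1 atm) above the separated molecules at ωB97M-V/def2-TZVP//B3LYP-D3(BJ)/def2-SVP in the gas phase. Treating the soft vibrations separately leaves a 31.3 kcal/mol barrier in free energy (low modes after Grimme, 1 atm) above the separated molecules at ωB97M-V/def2-TZVP//B3LYP-D3(BJ)/def2-SVP in the gas phase.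

Reminder on the standard state: for dissolved species a free energy is referred to every solute at a concentration of one mole per litre, whereas the gas convention refers it to a pressure of one atmosphere. On the molar reference the computed figure is a 29.4 kcal/mol barrier in free energy (low modes after Grimme, 1 M) above the separated molecules at ωB97M-V/def2-TZVP//B3LYP-D3(BJ)/def2-SVP in the gas phase.

Next the level, geometries untouched. Side by side, the barrier in electronic energy above the separated molecules in the gas phase, always with the saddle point and the minima on both sides as optimised at B3LYP-D3(BJ)/def2-SVP, comes to 9.7 kcal/mol at B3LYP-D3(BJ)/def2-SVP, 15.7 kcal/mol at M06-2X/def2-TZVP, 6.4 kcal/mol at PBE0-D3(BJ)/def2-SVP, 13.1 kcal/mol at ωB97X-D/def2-SVP and 15.4 kcal/mol at ωB97M-V/def2-TZVP. Measured against the geometry's own level, in electronic energy in the gas phase, the change from B3LYP-D3(BJ)/def2-SVP to M06-2X/def2-TZVP//B3LYP-D3(BJ)/def2-SVP raises the barrier, counted from the separated molecules, by 5.9 kcal/mol. Likewise, in electronic energy in the gas phase, the change from B3LYP-D3(BJ)/def2-SVP to PBE0-D3(BJ)/def2-SVP//B3LYP-D3(BJ)/def2-SVP lowers the barrier, counted from the separated molecules, by 3.3 kcal/mol. And in electronic energy in the gas phase, the change from B3LYP-D3(BJ)/def2-SVP to ωB97X-D/def2-SVP//B3LYP-D3(BJ)/def2-SVP raises the barrier, counted from the separated molecules, by 3.4 kcal/mol.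

Finally the medium. For acetonitrile, going from the gas phase to a conductor-like polarizable continuum model of acetonitrile at B3LYP-D3(BJ)/def2-SVP, in electronic energy, raises the barrier, counted from the separated molecules, by 1.8 kcal/mol. With the other acetonitrile model, going from the gas phase to the SMD (solvation model based on density) continuum model of acetonitrile at B3LYP-D3(BJ)/def2-SVP, in electronic energy, raises the barrier, counted from the separated molecules, by 1.4 kcal/mol. For toluene, going from the gas phase to the SMD (solvation model based on density) continuum model of toluene at B3LYP-D3(BJ)/def2-SVP, in electronic energy, moves the barrier, counted from the separated molecules, by 0.9 kcal/mol, which counts as about the same.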